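What bonds change in the step `[H]/N=C/[N:5](C)[O:1][CH2:3]C>>[H]/N=C/[N+:5](C)([O-:1])[CH2:3]C`, and how high is its barrier? C3-N5 has to form and C3-O1 has to break. This step is classed by the bonds that change in it: a carbon-nitrogen bond forms and a carbon-oxygen bond breaks; the other members are steps that start from one molecule, taken from two public data sets and computed anew, that share this pattern. The class takes in which changing bonds share an atom and leaves out all else in a structure; in size the members go up to 10 non-hydrogen atoms.

The reactant is an open chain with no formal charge on any atom. N5 carries three groups: a methyl group, O1, and the carbon of an imine unit, which bears one hydrogen and a double bond to a nitrogen that bears one hydrogen of its own. O1 has two single bonds, one to N5 and one to C3. C3 is a methylene carbon, with two hydrogens and a methyl group, and with that methyl group it forms an ethyl group on O1. The direct bond between N5 and O1 places C3 two bonds away from N5 in the reactant. In the product the new bond from C3 puts the ethyl group on N5, which now bears four groups and a formal positive charge. O1 now has a single bond, to N5, and bears a formal negative charge.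

The geometries come from B3LYP-D3(BJ)/def2-SVP; the barriers, electronic energies in the gas phase, count from the minimum at the reactant end of the path. This step's barrier is 77.4 kcal/mol at B3LYP-D3(BJ)/def2-SVP and 75.9 kcal/mol at ωB97M-V/def2-TZVP: it moves by -1.5 kcal/mol. Its class, 120 steps computed alike, has a median of -0.6 kcal/mol for that change, with eight of ten from -2.1 kcal/mol to +3.6 kcal/mol: this step lies inside that span. The class's median move, -0.6 kcal/mol, is smaller than the allowance, so it is the allowance that counts; take the barrier at B3LYP-D3(BJ)/def2-SVP of a next step computed alike and add the median of its class; the barrier at ωB97M-V/def2-TZVP should lie within 4.2 kcal/mol of that: of the steps counted, eight of ten or more bear that out. With nothing added this step's barriers at B3LYP-D3(BJ)/def2-SVP and at ωB97M-V/def2-TZVP lie 1.5 kcal/mol apart; adding the median gives 76.8 kcal/mol and leaves 0.9 kcal/mol: within the allowance. This step is one of the 120 steps counted.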